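The forecaster thought first of a ring of four atoms, in which an oxygen would attack a carbonyl carbon while a carbon would be handed from one oxygen to the other. What can be read off the structures before any such reasoning? The reactants are `C[C:5](O)=[O:9]` and `C[CH:6](C)[OH:7]`, and the single product is `C[C:5](O)([O:9][CH:6](C)C)[OH:7]`. Between the reactant picture and the product picture, O7-C5 forms, C6-O9 forms and C6-O7 breaks. The reacting atoms C5, O9, C6 and O7 make up the ring of four.

What did the forecaster make of that ring? The forecaster reasoned that moving a carbon between two oxygens would resemble a substitution from the front side at a secondary carbon, with poor alignment of the orbitals. It reasoned that a carbon could bridge two oxygens only at a heavy loss of bonding, so that the barrier should be very costly. The forecaster thought the two methyl groups on the migrating carbon would steady some positive charge there, and it thought the hydroxyl group of the acid would ease the attack somewhat, though this second idea is probably mistaken, since that group's lone-pair donation makes the carbonyl carbon less electrophilic. In the forecaster's view neither help would remove the cost. The forecaster assumed that the product would be the less stable side, since a double bond would be given up for two single bonds, and it concluded that the transition state should be late. The forecaster pictured the new bond to the carbonyl carbon as fairly short there, while it pictured the migrating carbon as caught between its two oxygens, so that its new bond would be the longer of the two.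

What has to be known to test this? The geometry at the saddle point comes before anything else. The calculation gives 1.53 Å for O7-C5 and 2.34 Å for C6-O9 and 2.18 Å for C6-O7 at the transition state. On the two forming bonds: C6-O9 at the transition state, 2.34 Å, is longer than O7-C5, 1.53 Å. On the two contacts of the migrating carbon: C6-O9 at the transition state, 2.34 Å, is longer than C6-O7, 2.18 Å.

Do distances alone say how much bonding is present? For that a measure is needed: charges are IAO charges and bond orders are Wiberg bond orders in the IAO basis, at B3LYP-D3(BJ)/def2-SVP on the data set's geometries. The calculation gives a bond order of 0.74 for O7-C5 at the transition state and a bond order of 0.26 for C6-O9. The breaking bond shows a bond order of 0.32 for C6-O7, and the former carbonyl bond shows a bond order of 1.29 for C5-O9. How far has each bond come? On the attack at C5: O7-C5 has made 74% of its change in bond order. On the two bonds at C6: C6-O9 has made 28% of its change in bond order, and C6-O7 has made 67% of its change in bond order. Set side by side, O7-C5 is further along than C6-O9 at the transition state, and at the transition state, C6-O7 is further along than C6-O9. As an overall figure, on average the three forming and breaking bonds stand at 57% of their change in bond order at the transition state, and the calculation gives a synchronicity of 0.75 at the transition state. Where does the charge sit? The calculation places a charge of 0.17 e on C6 at the transition state and a charge of -0.63 e on O9.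

How high is the saddle point, and by what convention is that stated? Throughout, the level is B3LYP-D3/TZVP in the gas phase and the energies are given in electronic energy, unless something else is named; a barrier is counted from the separate reactants, each as the data set optimised it on its own. The energies are the RGD1 data set's own, at B3LYP-D3/TZVP; the set assigned the saddle point to this reaction with a trained classifier and reports no path followed from it at a DFT level; bond orders and charges are ours, at B3LYP-D3(BJ)/def2-SVP on the data set's geometries. The calculation gives a barrier of 61.4 kcal/mol in electronic energy at B3LYP-D3/TZVP in the gas phase (above the separate reactants, each as the data set optimised it on its own). How do the two sides compare? The calculation gives a -1.0 kcal/mol reaction energy in electronic energy at B3LYP-D3/TZVP in the gas phase (between the molecules of the two sides, each as the data set optimised it on its own). For the way back it gives a reverse barrier in electronic energy at B3LYP-D3/TZVP in the gas phase (above the product as the data set optimised it on its own) that comes to 62.4 kcal/mol.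

Now the verdicts, item by item. On the barrier: the blind forecast of 55.0 kcal/mol for the barrier in electronic energy at B3LYP-D3/TZVP in the gas phase (above the separate reactants, each as the data set optimised it on its own) came out 6.4 kcal/mol too low. On the bond to the carbonyl carbon: the blind forecast of 1.75 Å for O7-C5 at the transition state came out 0.22 Å too long. On the bond from the migrating carbon to the carbonyl oxygen: the forecast of 2.05 Å for C6-O9 came out 0.29 Å too short. On the position of the saddle point: the blind forecast that the transition state would be late does not hold: the transition state is central. A second calculation, at the more reliable ωB97M-V/def2-TZVP//B3LYP-D3(BJ)/def2-SVP and with each molecule at its lowest located minimum, gives this step a forward barrier of 69.5 kcal/mol.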